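`COc1cccc(C[S@H+:4][SiH2-:3])c1`

Look at the two bonds at stake, Si3-H4 to be made and S4-H4 to be broken, in this reaction: `COc1cccc(C[S@H+:4][SiH2-:3])c1>>COc1cccc(C[S:4][SiH3:3])c1`. The step drawn here, read from left to right, is a shift of a hydrogen from sulfur to silicon in the Lewis adduct of a silylene with a single thiol molecule, the second half of the insertion into the S-H bond, computed in the gas phase.

What does the reactant hold? S4 has three partners, H4, Si3 and a methylene carbon, and it bears a formal positive charge. That methylene carbon joins S4 to a benzene ring, and a methoxy group stands meta to it on the ring. And Si3? You find it bonded to S4 and to two hydrogens of its own, with a formal negative charge, so the two opposite charges sit on neighbouring atoms and the molecule as a whole is neutral. Now turn to the product. How many partners does each reacting atom have there? S4 has two, Si3 and the methylene carbon. Si3 has four, S4 and three hydrogens, with the former H4 among them. Neither atom bears a formal charge in this sulfide.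

Every barrier here is an electronic energy at B3LYP-D3(BJ)/def2-SVP; a solvent model enters by single points alone, on the geometries optimised in the gas phase; each barrier stands above the reactant at its lowest located minimum. From the gas phase to a conductor-like polarizable continuum model of acetonitrile this step's barrier goes from 15.7 kcal/mol to 20.2 kcal/mol, a shift of +4.5 kcal/mol with the change of medium. Looking at all 141 counted steps of this class, a median shift of +3.7 kcal/mol is found, and a span of +2.8 kcal/mol to +4.6 kcal/mol for eight of ten; this step belongs to those counted and lies within that span. Where a further step of this class comes in, add 3.7 kcal/mol to its barrier in the gas phase to estimate the one in the conductor-like model of acetonitrile; the margin that goes with the estimate is 0.9 kcal/mol, the span's greatest distance from the median; the margin tells how well the one medium's barrier can stand in for the other's, nothing on the continuum model's accuracy. Worked through for this step, 15.7 kcal/mol plus 3.7 kcal/mol equals 19.4 kcal/mol; the barrier computed in the conductor-like model of acetonitrile is 20.2 kcal/mol, so that 0.8 kcal/mol lies between the two, inside the margin; without the 3.7 kcal/mol of the rule the gap is 4.5 kcal/mol.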